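`CC1(C)C[CH:7](C)[C:4]1(N)[OH:2]`

Take C7-H2, O2-H2 and C7-C4: which of these has to be made and which broken in `CC1(C)C[CH:7](C)[C:4]1(N)[OH:2]>>CC(C)(C[CH2:7]C)[C:4](N)=[O:2]`? The bonds that change in this step: a carbon-hydrogen bond forms, a carbon-carbon bond breaks, a hydrogen-oxygen bond breaks and a carbon-oxygen single bond becomes a double bond; the members of its class, steps that start from one molecule, drawn from two public data sets and recomputed here, share this pattern. The class takes in which changing bonds share an atom and leaves out all else in a structure; in size the members go up to 10 non-hydrogen atoms.

What is the starting molecule? It is a cyclobutane, a saturated ring of four carbons. Going round it, you meet C4, C7, a methylene carbon and a carbon with two methyl groups. What sits on C4? It bears an amino group and the hydroxyl group made up of O2 and H2. And on C7? It bears a methyl group and one hydrogen.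

Which bond is made? C7-H2 forms, on the ring carbon next to C4. Which are broken? O2-H2 breaks, and C7-C4 breaks, which opens the cyclobutane ring. C4-O2 rises to a double bond. At the saddle point, the reacting atoms C7, C4, O2 and H2 form a ring of four atoms.

What do you have in the product? It is an open-chain primary amide: C4 is a carbonyl carbon bearing O2 and the amino group, and C7 is a methylene carbon with the former H2 as its new hydrogen.

Measured from the minimum at the reactant end of the path, the two barriers share one level, B3LYP-D3(BJ)/def2-SVP, which also gave geometries and harmonic frequencies; the gas counts as ideal, 1 atm, 298.15 K; in this class one molecule passes through the saddle point. Zero-point energy, thermal enthalpy and entropy all change on the way up; the first two changes, and minus the temperature times the third, make the electronic barrier a free energy of activation. This step's barrier is 51.4 kcal/mol in electronic energy and 47.8 kcal/mol in free energy: a correction of -3.6 kcal/mol. 191 of this class's steps give a median correction of -5.2 kcal/mol; their middle four fifths span -6.4 kcal/mol to -3.9 kcal/mol; the step told here lies over that range. With 5.2 kcal/mol taken off, the electronic barrier met the barrier in free energy within 1.3 kcal/mol in at least four of five counted steps; the same serves for a further step of the class. For this step the median correction gives 46.2 kcal/mol, the computed barrier 47.8 kcal/mol: a gap of 1.6 kcal/mol, outside the margin.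

How often such an estimate holds was counted on some computed cases of the class; for further cases it may hold less often.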